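Question: for the step `c1(C2CCCCC2)[nH]c2c(n1)cc(NC(CC[CH:5]=[CH2:7])=O)c(c2)Sc1ccc(cc1)F.c1cc(F)ccc1[C:6]#[N+:1][O-:8]>>C(Nc1c(cc2c(nc(C3CCCCC3)[nH]2)c1)Sc1ccc(cc1)F)(=O)CC[C@@H:5]1[O:8][N:1]=[C:6]([CH2:7]1)c1ccc(F)cc1`, which bonds change, what does the transition state look like, how high is the barrier and where does the step finish?

Answer: C7-C6 and C5-O8 have to form, and nothing breaks outright as drawn. C7-C5 turns into a single bond, and C6-N1 moves from a triple to a double bond. This is a cycloaddition of a nitrile oxide to a terminal alkene. C7 is the terminal methylene end of the alkene, and C5 bears the chain that carries the amide group. C6 bears the fluorophenyl ring, and O8 is bonded to N1. The product holds a new five-membered ring. Both geometries and energies were taken from the neural network potential OrbMol v2. The potential was built to copy ωB97M-V with def2-TZVPD. A small network trained on like steps at the potential's target DFT level corrected both geometries and energies.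

How long are the new bonds at the saddle point? The optimised structure has a C7-C6 distance of 2.19 Å and C5-O8 at 2.30 Å at the saddle point. The product has C7-C6 of length 1.50 Å at the end of the path and a C5-O8 distance of 1.45 Å at the path's product end.

To compare the bonds, charges and Wiberg bond orders stem from GFN2-xTB. How far has each bond changed at the saddle point? The calculation yields C7-C6 with a bond order of 0.26 in the transition structure and C5-O8 with a bond order of 0.18. The same structure has C7-C5 with a bond order of 1.70, C6-N1 with a bond order of 2.06 and N1-O8 with a bond order of 1.37.

Which partner gives electrons? The substrate has given up electron density at the transition state, and the fluorophenyl nitrile oxide has taken up electron density at the saddle point.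

For the energies, counting starts at the isolated molecules, in gas-phase electronic energy. How high is the climb? In the calculation the step has a barrier of 10.7 kcal/mol. Where does the step finish? The computed energies place it at a -53.8 kcal/mol reaction energy, between the separated, relaxed molecules of both sides. The path started from a single starting conformer.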